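The bonds to be made and broken are read from the labelled reaction `C/[C:3](c1cccc([N+](=O)[O-])c1)=[S+:5]\[O-:1].FC(F)(F)[C:8]#[CH:4]>>C[C@:3]1(c2cccc([N+](=O)[O-])c2)[S:5][O:1][C:8](C(F)(F)F)=[CH:4]1`. Two bonds form, C3-C4 and O1-C8, and each joins an atom of one molecule to an atom of the other. The remaining changes leave the atoms connected: C3-S5 drops to a single bond, and C4-C8 drops to a double bond. S5-O1 is drawn as a single bond on both sides of the arrow. On the left, S5 bears a formal positive charge and O1 a formal negative charge; in the product, both atoms are neutral. As drawn, from left to right, this step is a 1,3-dipolar cycloaddition of a sulfine (a thiocarbonyl oxide) to an alkyne.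

The sulfine `C/[C:3](c1cccc([N+](=O)[O-])c1)=[S+:5]\[O-:1]` supplies the chain C3, S5, O1, with sulfur as its central atom and with carbon and oxygen as its two ends. C3 bears a methyl group and a phenyl ring, and that ring carries a nitro group meta to C3. S5 is bonded to C3 and O1 alone. The alkyne `FC(F)(F)[C:8]#[CH:4]` supplies C4 and C8. C4 is the terminal carbon and carries a hydrogen atom, while C8 is the internal carbon and carries a trifluoromethyl group. The ends pair up in one way as drawn: C3 joins C4, the end with the hydrogen atom, and O1 joins C8, the end with the trifluoromethyl group.

The product `C[C@:3]1(c2cccc([N+](=O)[O-])c2)[S:5][O:1][C:8](C(F)(F)F)=[CH:4]1` contains a five-membered ring, in the order C3, S5, O1, C8, C4, with sulfur and oxygen adjacent. C3 is now a ring carbon with four different substituents: the methyl group, the nitrophenyl ring, S5 and C4. It is drawn with one defined configuration. S5 has two single bonds, to C3 and to O1. C8 is bonded to O1 and to the trifluoromethyl group and is doubly bonded to C4, which keeps its hydrogen atom. The bonds within the methyl group, the phenyl ring, the nitro group and the trifluoromethyl group stand outside the list of those that change. At the saddle point, the reacting atoms C3, C4, C8, O1 and S5 form a ring of five atoms.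

How far a bond has come means the share that it has made of its change in Wiberg bond order between the path's two ends; energies are electronic, at B3LYP-D3(BJ)/def2-SVP, in the gas phase, counted from the complex of the two partners. The barrier comes to 16.4 kcal/mol, the reaction energy to -55.9 kcal/mol. The saddle point has C3-C4 at 2.26 Å (bond order 0.32) and O1-C8 at 2.09 Å (bond order 0.31). At the saddle point the two forming bonds have come 30% of their way on the mean; its class, 405 steps computed alike, has a median of 30%, with eight of ten from 28% to 31%: this step lies at that median. Cut in two at their median reaction energy, -57.5 kcal/mol, these steps stand so: the more downhill half has its saddle points at a median of 29%, the other half at 30%: within a point of each other: in this class the two halves do not part; this step is of the less downhill half. Its class beside two others computed alike, in the order of their median reaction energies; each gives that median and the median of how far the bonds have come at the saddle points: this step's class, 405 steps: -57.5 kcal/mol, 30%; a hetero-Diels-Alder reaction of a heterodiene with an alkene, 165 steps: -29.0 kcal/mol, 35%; a [2+2] cycloreversion of a beta-lactone to a ketene and a carbonyl compound, 143 steps: +25.4 kcal/mol, 62%. A next step of this step's class has 2 points to allow for around the class's median: eight of ten or more of its steps keep within that. The def2-SVP basis is too small for the bonds of oxidised sulfur. On the same geometries the more reliable ωB97M-V/def2-TZVP gives this step a barrier of 22.9 kcal/mol and a reaction energy of -49.0 kcal/mol. At ωB97M-V/def2-TZVP the median reaction energy for this step's class would be about -50 kcal/mol in place of -57.5 kcal/mol.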